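`C/[CH:3]=[CH:1]/[CH:8]=[CH:9]/C#N.C[CH:5]=[O:6]`

In each of the four paths the bonds change within a ring of six reacting atoms: C3, C1, C8 and C9 of the diene `C/[CH:3]=[CH:1]/[CH:8]=[CH:9]/C#N`, and C5 and O6 of the aldehyde `C[CH:5]=[O:6]`. C3 carries a methyl group, C9 carries the cyano group, and C5 carries the methyl group of the aldehyde.

Which end of the diene meets which atom of the aldehyde? On path 3 and on path 4, C9-C5 forms and C3-O6 forms. On path 2 and on path 1, C3-C5 forms and C9-O6 forms. In every case the two double bonds of the diene drop to single bonds, the C1-C8 link between them rises to a double bond, and C5-O6 drops to a single bond.

By what name do the two paths of each pairing go? Path 3 is endo and leads to `C[C@@H:3]1[CH:1]=[CH:8][C@H:9](C#N)[C@H:5](C)[O:6]1`; path 4 is exo and leads to `C[C@@H:3]1[CH:1]=[CH:8][C@H:9](C#N)[C@@H:5](C)[O:6]1`. Path 2 is exo and leads to `C[C@@H:3]1[CH:1]=[CH:8][C@H:9](C#N)[O:6][C@H:5]1C`; path 1 is endo and leads to `C[C@@H:3]1[CH:1]=[CH:8][C@H:9](C#N)[O:6][C@@H:5]1C`. The products of one pairing differ at C5 alone.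

What stays open is how far the new bonds have come at each saddle point, how the charge is spread over the four ends, how high each barrier stands, and what goes along with it.

How far have the new bonds come? For what is counted here, bond orders are Wiberg bond orders in the IAO basis and charges are IAO charges, at B3LYP-D3(BJ)/def2-SVP. In the calculation, the two forming bonds have made 43% of their change in bond order on average at the transition state of path 3, with a synchronicity of 0.97 at the transition state of path 3. For its exo partner, the two forming bonds have made 42% of their change in bond order on average at the transition state of path 4, with a synchronicity of 1.00 at the transition state of path 4. On that path, C3-O6 and C9-C5 are about equally far along at the transition state of path 4.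

And the other pairing? There the two forming bonds have made 45% of their change in bond order on average at the transition state of path 2, and the saddle point shows a synchronicity of 0.90 at the transition state of path 2. Likewise the two forming bonds have made 45% of their change in bond order on average at the transition state of path 1, beside a synchronicity of 0.85 at the transition state of path 1. As for the place of the saddle point along the way, the transition state is central in all four paths.

Where does the charge sit on the diene ends? The optimised saddle point has a charge of -0.22 e on C9 at the transition state of path 3 and a charge of 0.06 e on C3. The exo partner carries a charge of -0.22 e on C9 at the transition state of path 4 and a charge of 0.06 e on C3. With the other pairing, one finds a charge of -0.13 e on C3 at the transition state of path 2 and a charge of -0.03 e on C9. The endo path of that pairing has a charge of -0.12 e on C3 at the transition state of path 1 and a charge of -0.04 e on C9.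

And on the aldehyde atoms? There are a charge of 0.19 e on C5 at the transition state of path 3 and a charge of -0.44 e on O6. For contrast, the other pairing has a charge of 0.15 e on C5 at the transition state of path 2 and a charge of -0.42 e on O6.

How high are the barriers? For all energies, the level is ωB97M-V/def2-TZVP//B3LYP-D3(BJ)/def2-SVP in the gas phase and the energies are given in electronic energy, unless something else is named; a barrier is counted from the separated molecules. The four computed values stand in rising order of the barrier in electronic energy above the separated molecules at ωB97M-V/def2-TZVP//B3LYP-D3(BJ)/def2-SVP in the gas phase: path 3, 23.0 kcal/mol; path 4, 24.1 kcal/mol; path 1, 30.2 kcal/mol; path 2, 32.3 kcal/mol. This amounts to a range of 9.3 kcal/mol between the lowest and the highest value of the barrier in electronic energy above the separated molecules at ωB97M-V/def2-TZVP//B3LYP-D3(BJ)/def2-SVP in the gas phase in the series.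

What is the verdict? By these values, path 3 is favoured over path 4, of the paths computed. Between these two, the barrier in electronic energy above the separated molecules at ωB97M-V/def2-TZVP//B3LYP-D3(BJ)/def2-SVP in the gas phase of path 4 lies 1.1 kcal/mol above that of path 3. Across the pairings, the barrier in electronic energy above the separated molecules at ωB97M-V/def2-TZVP//B3LYP-D3(BJ)/def2-SVP in the gas phase of path 3 lies 7.2 kcal/mol below that of path 1.

How do the product sides compare? The calculation places them in rising order of the reaction energy in electronic energy between the separate, relaxed molecules of the two sides at ωB97M-V/def2-TZVP//B3LYP-D3(BJ)/def2-SVP in the gas phase: path 3, -24.6 kcal/mol, and path 4, -24.2 kcal/mol, about the same; path 2, -20.8 kcal/mol; path 1, -19.0 kcal/mol.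

Does the reaction energy go along with the barrier here?

Among the four paths, in four of the five pairs that differ in both, the lower barrier in electronic energy above the separated molecules at ωB97M-V/def2-TZVP//B3LYP-D3(BJ)/def2-SVP in the gas phase goes with the lower reaction energy between the separate, relaxed molecules of the two sides, in the other one with the higher; in one further pair the barrier differs though the reaction energy does not.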